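On seeing `[CH2:6]=[N:4][CH:9](C)O` and its two products, the forecaster thought of a loss of dihydrogen across three atoms, with the two hydrogen atoms expected to leave in one concerted event. The drawn structures say what has to happen. C9 carries a methyl group, a hydroxyl group, the hydrogen H9 and the nitrogen N4. N4 is doubly bonded to C6, and C6 carries H6. In the labelled form the step reads `C[CH:9](O)[N:4]=[CH2:6]>>C[C:9](O)=[N+:4]=[CH-:6].[H][H]`. C9-H9 breaks, C6-H6 breaks, and H6-H9 forms. The organic product `[CH-:6]=[N+:4]=[C:9](C)O` is drawn with a formal positive charge on N4 and a formal negative charge on C6, and with a double bond on either side of the nitrogen.

The forecaster reasoned that two strong bonds from carbon to hydrogen would be given up for a single bond between the two hydrogen atoms. It reasoned that the organic product, with its separated formal charges, would be a high-energy species. The step was therefore expected to cost much energy, and the barrier was expected to lie above that cost. The forecaster thought that the groups around the reacting atoms would help only a little. In the forecaster's view the hydroxyl and methyl groups on C9 should support the positive character developing at C9 and N4, so that C9-H9 should be somewhat easier to break than a plain alkyl bond of its kind. The forecaster judged that C6-H6 would be stiff, and that its loss would leave a carbanion-like end with only limited support from the neighbouring nitrogen. The forecaster assumed that an elimination of this sort would need thorough reorganisation of the bonds ahead of a well-made new bond. The transition state should then look like the products, with both bonds from carbon to hydrogen expected to be much stretched and the two hydrogen atoms expected to stand near the separation of free dihydrogen.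

The geometry of the optimised structures comes next. The reactant starts from a C9-H9 distance of 1.12 Å at the reactant end of the path and a C6-H6 distance of 1.11 Å. At the saddle point the bond to the saturated carbon appears as a C9-H9 distance of 1.87 Å at the transition state. On this length, the forecast of 1.55 Å for C9-H9 is 0.32 Å shorter than the calculated value. The other breaking bond is found as a C6-H6 distance of 1.67 Å. Between the two departing hydrogen atoms the calculation finds an H6-H9 distance of 0.90 Å, to be set beside an H6-H9 distance of 0.77 Å at the product end of the path. The blind forecast of 0.98 Å for H6-H9 at the transition state is 0.08 Å longer than the calculated value and counts as a hit.

Distances are one measure of the saddle point, and bond orders and charges are another; for these, the charges are IAO charges and the bond orders are of Wiberg's kind, in the IAO basis, at B3LYP-D3(BJ)/def2-SVP. The computed bond orders show C9-H9 with a bond order of 0.21 at the transition state and C6-H6 with a bond order of 0.30. The new bond appears as H6-H9 with a bond order of 0.66, and the framework has C9-N4 with a bond order of 1.34. Expressed as progress, C9-H9 has covered 77% of the way to its product bond order, and C6-H6 has covered 69% of the way to its product bond order. For the new bond, H6-H9 has covered 67% of the way to its product bond order. On average the three forming and breaking bonds stand at 71% of their change in bond order. As to the place of the saddle point on the path, the blind forecast that the transition state would be late holds: the saddle point is late. The course of the path is simple: the path has a single stage.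

The charges on the two hydrogen atoms can be followed from one point of the path to the other. H9 begins as H9 with a charge of 0.07 e at the reactant end of the path and is found as H9 with a charge of -0.11 e at the transition state. For its partner the values are H6 with a charge of 0.09 e at the reactant end of the path and H6 with a charge of 0.03 e at the transition state.

What remains is the energy. For all energies, the level is ωB97M-V/def2-TZVP//B3LYP-D3(BJ)/def2-SVP in the gas phase and the energies are given in electronic energy, unless something else is named; a barrier is counted from the minimum at the reactant end of the path. The two ends of the path are separated by a reaction energy of 59.3 kcal/mol in electronic energy between the minima at the two ends of the path at ωB97M-V/def2-TZVP//B3LYP-D3(BJ)/def2-SVP in the gas phase. The climb to the saddle point is a barrier in electronic energy above the minimum at the reactant end of the path at ωB97M-V/def2-TZVP//B3LYP-D3(BJ)/def2-SVP in the gas phase that comes to 73.4 kcal/mol. Regarding this height, the blind forecast of 82.0 kcal/mol for the barrier in electronic energy above the minimum at the reactant end of the path at ωB97M-V/def2-TZVP//B3LYP-D3(BJ)/def2-SVP in the gas phase lies 8.6 kcal/mol over the calculated value.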